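I start from the drawing: `c1ccc([C:2]#[N+:8][S-:7])cc1.COCC[C:5]#[CH:9]>>COCC[c:5]1[c:2](-c2ccccc2)[n:8][s:7][cH:9]1`. The forecaster thought at once of a linear dipole with sulfur at its negative end and C2 at its electrophilic end. The step drawn here, read from left to right, is a 1,3-dipolar cycloaddition of a nitrile sulfide to an alkyne. Partner A is `[S-:7][N+:8]#[C:2]c1ccccc1`, which bears C2, S7 and N8, and partner B is `[CH:9]#[C:5]CCOC`, which bears C5 and C9.

Now I read the atoms myself. The phenyl ring sits on C2. C2 is triply bonded to N8, and N8 carries the formal plus charge. S7 hangs on N8 and carries the formal minus charge. In partner B, C9 is the terminal carbon with its hydrogen, and C5 carries the methoxyethyl chain. Two bonds must form: C2-C5 and S7-C9. The product has a five-membered ring, with sulfur and nitrogen adjacent and with the phenyl ring and the chain on neighbouring ring carbons. That is all the drawing gives me.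

What did the forecaster make of it? The forecaster reasoned that C2 should attract C5, the alkyne carbon bearing the chain. The forecaster argued that weak donation from the chain would help C5 carry developing positive character. It expected C2-C5 to be a fairly tight contact at the saddle point. The forecaster reasoned that large and soft sulfur would keep S7-C9 long at the saddle point. The forecaster judged that the phenyl group on C2 would slow the dipole somewhat. It reasoned that a nitrile sulfide would still be a reactive, high-energy dipole, so the barrier from the complex should be modest. The forecaster expected the product to lie deep below the reactants. That would place the transition state early, with both forming bonds still long.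

I set those thoughts down and turn to the calculation, one question at a time.

How long is the carbon-carbon contact at the saddle point? The optimised structure has a C2-C5 distance of 2.34 Å at the transition state. The forecast of 2.20 Å for C2-C5 was 0.14 Å too short, which counts as a hit. For scale, the closed ring has a C2-C5 distance of 1.45 Å at the product end of the path.

And the sulfur contact? The optimised structure has an S7-C9 distance of 2.65 Å at the transition state. The forecast of 2.70 Å for S7-C9 was 0.05 Å too long, which counts as a hit. For scale again, the closed ring has an S7-C9 distance of 1.72 Å at the product end of the path.

Distances alone do not tell me how far the bonding has come, so I need another measure. Bond orders are Wiberg bond orders in the IAO basis and charges are IAO charges, at B3LYP-D3(BJ)/def2-SVP. The two new bonds show a C2-C5 bond order of 0.23 at the transition state and an S7-C9 bond order of 0.26. What happens to the two drawn triple bonds meanwhile? The same structure has a C2-N8 bond order of 2.16 and a C5-C9 bond order of 2.59.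

Now I place the new bonds on their way from start to finish. C2-C5 stands at 19% of its change in bond order, and S7-C9 stands at 21% of its change in bond order. The two forming bonds have made 20% of their change in bond order on average. The step has a synchronicity of 0.95 at the transition state. S7-C9 and C2-C5 are about equally far along at the transition state. On the position of the saddle point along the path, the blind forecast that the transition state would be early holds: the saddle point is early. One note on the path itself: along the path the bonds change in one stage.

Energies come next, and I fix their terms before I use any. The level is B3LYP-D3(BJ)/def2-TZVP//B3LYP-D3(BJ)/def2-SVP in the gas phase, the energies are given in electronic energy and a barrier is counted from the complex of the two partners, unless something else is named.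

Where does the step end? The calculation assigns it a -68.1 kcal/mol reaction energy between the minima at the two ends of the path, in electronic energy at B3LYP-D3(BJ)/def2-TZVP//B3LYP-D3(BJ)/def2-SVP in the gas phase.

What does it cost to deform the two partners on the way up? The electronic distortion energy of partner A at B3LYP-D3(BJ)/def2-SVP in the gas phase, 15.1 kcal/mol, is larger than that of partner B, 10.9 kcal/mol. The 15.1 kcal/mol of electronic energy to distort partner A, the 10.9 kcal/mol of electronic energy to distort partner B and the electronic interaction energy of -17.4 kcal/mol between them add up to the barrier of 8.6 kcal/mol in electronic energy above the separated molecules at B3LYP-D3(BJ)/def2-SVP in the gas phase.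

One height remains, the climb from the complex. The calculation arrives at a barrier that comes to 17.0 kcal/mol above the complex of the two partners, in electronic energy at B3LYP-D3(BJ)/def2-TZVP//B3LYP-D3(BJ)/def2-SVP in the gas phase. The blind forecast of 13.0 kcal/mol for the barrier in electronic energy above the complex of the two partners at B3LYP-D3(BJ)/def2-TZVP//B3LYP-D3(BJ)/def2-SVP in the gas phase was 4.0 kcal/mol too low. On the same geometries the more reliable ωB97M-V/def2-TZVP gives this step a barrier of 18.4 kcal/mol above the complex of the two partners and a reaction energy of -77.8 kcal/mol.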